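Which bonds have to be made and broken, by atom label, in the step `COC(=O)C[C:2](/[CH:5]=[N:1]/C)=[N+:9]=[N-:7]>>COC(=O)C[c:2]1[cH:5][n:1](C)[n:7][n:9]1`?

The step drawn here, read from left to right, is a ring closure of an alpha-diazoimine to a 1,2,3-triazole.

One bond has to be made: N1-N7 forms, joining the imine nitrogen to the terminal nitrogen of the diazo group. Nothing has to be broken outright, for every pair of atoms bonded on the reactant side is still bonded on the product side. The reactant is an open chain, and the ring exists only on the product side. In the reactant, C2 carries the diazo group, whose central atom N9 bears a formal positive charge and whose terminal atom N7 bears a formal negative charge. The product is a neutral triazole, a ring of five atoms of which three are adjacent nitrogens, and the two formal charges are gone. N1-C5, the imine double bond of the reactant, drops to a single bond in the Kekulé drawing of the ring. C5-C2, a single bond in the reactant, rises to a double bond in that same drawing, and C2-N9, a double bond in the reactant, drops to a single bond. N1 carries a methyl group and becomes the one substituted ring nitrogen. C5 carries one hydrogen. C2 carries a methylene group that leads on to a methyl ester.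

Geometries, harmonic frequencies and energies are all computed at B3LYP-D3(BJ)/def2-SVP in the gas phase; each reaction energy is the difference between the reactant and the product, each at its lowest located minimum: what the product side has, less what the reactant side has; throughout this class one molecule becomes another; free energies are for ideal gases at 298.15 K, each species at 1 atm.

For this step the calculation gives a reaction energy of -23.6 kcal/mol in electronic energy and of -21.5 kcal/mol in free energy: its correction is +2.1 kcal/mol.

+0.8 kcal/mol is the entropy term by itself: with the count of molecules unchanged, translation carries over and rotation nearly so; the remaining +1.3 kcal/mol of the correction comes from zero-point energy and thermal enthalpy.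

Over 14,077 computed steps of every class in which one molecule becomes another (up to 26 non-hydrogen atoms), around a median of 0.0 kcal/mol, four in five of the corrections lie from -1.7 kcal/mol to +2.8 kcal/mol; where no class is known, nothing is added to the electronic reaction energy; keep a margin of 2.8 kcal/mol.

Within the class, over 92 counted steps, the correction has its median at +3.1 kcal/mol; +2.3 kcal/mol to +3.7 kcal/mol holds four of five; the step told here stands under that range.

The reaction energy in free energy of a further step of this class is estimated by its electronic reaction energy plus 3.1 kcal/mol, the margin being 0.8 kcal/mol, that range's farthest reach from its median; both margins are on the correction between the two kinds of energy, neither on the level's own error.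

Here the rule by the count of molecules leaves -23.6 kcal/mol as it stands, and the calculation gives -21.5 kcal/mol: a gap of 2.1 kcal/mol, inside that rule's margin of 2.8 kcal/mol.

The class's rule on this step: -23.6 kcal/mol plus 3.1 kcal/mol gives -20.5 kcal/mol, 1.0 kcal/mol from the computed -21.5 kcal/mol, outside the class's margin of 0.8 kcal/mol; of the two the class's rule lands nearer.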